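The forecaster could see the two drawn structures, the list of bonds that change, and the method and medium that would be applied; it could see no energy, no distance and no bond order. The reactant `[H]/N=[C:3]1\[CH2:6]N=C[NH:2]1` is a five-membered ring that carries an exocyclic imino group on C3. On one side of C3 sits the ring nitrogen N2, on the other the saturated carbon C6, which bears H6. In the product `N=[C:3]1[CH:6]=N[CH-][NH2+:2]1` that hydrogen stands on N2, which is drawn with a positive formal charge, while the ring carbon next to N2 is drawn with a negative one. Written with labels, the step is `[H]/N=[C:3]1/[NH:2]C=N[CH2:6]1>>N=[C:3]1[NH2+:2][CH-]N=[CH:6]1`. C6-H6 breaks and N2-H6 forms. C6 and N2 are not bonded to each other; both are bonded to C3, so the reacting atoms C6, C3, N2 and H6 make up a ring of four.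

From this arrangement the forecaster reasoned that the migrating hydrogen could not bind well to both termini at once. It therefore expected a barrier of the kind that it associated with four-centre hydrogen shifts. The forecaster also argued that the charge-separated product would lie above the neutral reactant when no surroundings screen the charges. It inferred that the transition state should be pushed toward the product side and guessed it to be late. On the geometry, the forecaster pictured the bond from C6 to the hydrogen as already stretched. It expected the new bond to N2 to be fairly short, since the nitrogen was thought to be drawing the hydrogen in as negative charge developed on carbon.

The geometry of the saddle point comes before any energy. The calculation starts from C6-H6 measuring 1.10 Å at the reactant end of the path and ends with N2-H6 measuring 1.03 Å at the product end of the path. Between these two ends, the saddle point shows lengths of 1.35 Å for N2-H6 and 1.75 Å for C6-H6 at the transition state. A word on definitions is needed for what comes next: by bond order is meant the Wiberg bond order in the IAO basis, by charge the IAO charge, at B3LYP-D3(BJ)/def2-SVP. In these terms the calculation gives an N2-H6 bond order of 0.44 at the transition state and a C6-H6 bond order of 0.28. For the bond that links the two termini through C3 it gives a C3-C6 bond order of 1.09. On the position of the saddle point along the change, on average the two forming and breaking bonds stand at 60% of their change in bond order. As to the course of the path, along the path the bonds change in one stage.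

The height of the saddle point is the remaining question, and a convention has to be fixed for it: what follows is electronic energy at ωB97M-V/def2-TZVP on geometries from B3LYP-D3(BJ)/def2-SVP in the gas phase wherever nothing else is named, with each barrier counted from the minimum at the reactant end of the path. The calculation then gives a barrier of 78.5 kcal/mol in electronic energy above the minimum at the reactant end of the path at ωB97M-V/def2-TZVP//B3LYP-D3(BJ)/def2-SVP in the gas phase. For the step as a whole it gives a reaction energy of 51.0 kcal/mol in electronic energy between the minima at the two ends of the path at ωB97M-V/def2-TZVP//B3LYP-D3(BJ)/def2-SVP in the gas phase.

The guesses can now be taken one by one. On the energy, the blind forecast of 62.0 kcal/mol for the barrier in electronic energy above the minimum at the reactant end of the path at ωB97M-V/def2-TZVP//B3LYP-D3(BJ)/def2-SVP in the gas phase came out 16.5 kcal/mol too low. On the character of the saddle point, the blind forecast that the transition state would be late does not hold: the saddle point is central. On the bond to nitrogen, the blind forecast of 1.28 Å for N2-H6 at the transition state came out 0.07 Å too short, which counts as a hit. On the bond to carbon, the forecast of 1.48 Å for C6-H6 came out 0.27 Å too short.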